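`CCOC(=O)[N-:2]/[N+:9](C)=[N:4]/C.C[C:6]#[CH:1]`

Two bonds have to be made, N4-C6 and N2-C1, and no bond is drawn as breaking outright: `CCOC(=O)[N-:2]/[N+:9](C)=[N:4]/C.C[C:6]#[CH:1]>>CCOC(=O)[N:2]1[N:9](C)[N:4](C)[C:6](C)=[CH:1]1`.

Take the left side atom by atom. N2 carries a formal negative charge and the ethoxycarbonyl group. N9, the middle atom of the chain of three nitrogens, carries a formal positive charge and a methyl group. N4 carries the second methyl group and is drawn double to N9. In the other partner C6 carries a methyl group, C1 carries a hydrogen, and the two are joined by a triple bond.

On the right, N2, N9, N4, C6 and C1 stand in one ring, and the formal charges are gone. The labels fix which end goes where: C6 with its methyl group is bonded to N4, and C1 with its hydrogen is bonded to N2. N4-N9 drops to a single bond, C6-C1 drops to a double bond, and N2-N9 is drawn single on both sides. N9 keeps its methyl group and stands between N2 and N4.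

As drawn, from left to right, this step is a 1,3-dipolar cycloaddition of an azimine to an alkyne.

Two conventions are needed before the path can be followed. For the energies, what follows is electronic energy at B3LYP-D3(BJ)/def2-SVP in the gas phase wherever nothing else is named, with each barrier counted from the complex of the two partners. For the bonds, the bond orders are of Wiberg's kind, in the IAO basis and the charges are IAO charges.

The atoms to watch are the two pairs that end up bonded, N4 with C6 and N2 with C1. At 1% of the stretch of the path in which the bonds change the electronic energy at B3LYP-D3(BJ)/def2-SVP in the gas phase is 6.6 kcal/mol above the complex of the two partners, with N4-C6 at 2.63 Å (bond order 0.06), N2-C1 at 2.56 Å (0.06).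

Where on this stretch does the transition state lie? The transition state lies at 40% of the stretch of the path in which the bonds change.

And how high does it stand? The calculation finds a barrier of 15.3 kcal/mol in electronic energy above the complex of the two partners at B3LYP-D3(BJ)/def2-SVP in the gas phase. Beside it stands a barrier of 18.8 kcal/mol in electronic energy above the complex of the two partners at ωB97M-V/def2-TZVP//B3LYP-D3(BJ)/def2-SVP in the gas phase.

How far have the bond changes come at that point? Judged by how far the bond changes have come at the transition state, 31% on average (under 40% early, over 60% late), the transition state is early; the per cent of the stretch says where it lies on the way, which is another measure. Along the path the bonds change in one stage.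

What do N4-C6 and N2-C1 look like near the close of that stretch? At 99% of the stretch of the path in which the bonds change the electronic energy at B3LYP-D3(BJ)/def2-SVP in the gas phase is 37.1 kcal/mol below the complex of the two partners, with N4-C6 at 1.48 Å (bond order 1.04), N2-C1 at 1.52 Å (0.94). At 99% of that stretch the path is not yet at its end: the energy there lies 11.6 kcal/mol above the minimum at the product end of the path. The step has a -48.7 kcal/mol reaction energy in electronic energy between the minima at the two ends of the path at B3LYP-D3(BJ)/def2-SVP in the gas phase.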